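`Nc1nc(-c2c[nH]c([CH:2]=[O:5])c2)cs1.[MnH:7]<-1<-2(<-[C-]#[O+])(<-[NH:3](CC[P:6]2(c2ccccc2)c2ccccc2)CC[P:1]1(c1ccccc1)c1ccccc1)<-[C-]#[O+]`

I begin with what stays the same on both sides of the step: every ligand on Mn7 except the hydride, and the two joined rings of the aldehyde partner.

Here is the step. `Nc1nc(-c2c[nH]c([CH:2]=[O:5])c2)cs1.[MnH:7]<-1<-2(<-[C-]#[O+])(<-[NH:3](CC[P:6]2(c2ccccc2)c2ccccc2)CC[P:1]1(c1ccccc1)c1ccccc1)<-[C-]#[O+]>>[Mn+:7]<-1<-2(<-[C-]#[O+])(<-[NH:3](CC[P:6]1(c1ccccc1)c1ccccc1)CC[P:1]2(c1ccccc1)c1ccccc1)<-[C-]#[O+].Nc1nc(-c2c[nH]c([CH2:2][O-:5])c2)cs1`

The step is the shift of a hydride from a pincer complex of manganese to a carbonyl group, as far as the ion pair. I read the metal first. At the start Mn7 carries two carbon monoxide ligands and an amine pincer with two diphenylphosphino arms. N3 sits between the arms and carries H3, and P1 and P6 end those arms. H7 sits on Mn7 before the step. On the partner, C2 carries O5 and joins the ring that holds a hydrogen on its nitrogen. At the start the two drawn molecules lie together as one complex. Geometries and energies were taken from OrbMol v2 (a neural network potential). By the drawing, C2-H7 forms while Mn7-H7 breaks. All three points were computed as singlets.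

The forecaster saw the drawing, the kind of step, the method and a note on the starting form, and no number. The forecaster judged the hydride strongly hydridic from the phosphino arms and the amine, with the carbon monoxide ligands tempering this by drawing electron density away. It reasoned that the aldehyde was a poor acceptor, as the electron-rich ring donated into the carbonyl and left C2 less electrophilic, while the far ring with its amino group added little, and this pushed barrier and reaction energy above those of a simple aryl aldehyde. It judged charge separation in the gas phase costly, but reasoned that H3, beside the departing hydride, could hold O5 through a growing hydrogen bond, helped a little by the hydrogen on the ring nitrogen, though that one had a less favourable geometry. It expected a tight, strongly bound contact pair, with the vacant site on the cationic metal keeping the fragments together, and hence a moderately uphill step without the large penalty of separated ions. It placed the barrier a modest margin above the reaction energy, reasoning that the electrostatic attraction developed only as the hydride moved. It also reasoned that an uphill step implied a somewhat late saddle point, with the hydride well along its way from Mn7 to C2.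

Now the calculation. Where is H7 in the transition state? At the saddle point C2-H7 is 1.61 Å, and at the transition state Mn7-H7 comes to 1.70 Å. On C2-H7 in the transition structure the forecaster named 1.48 Å, which is 0.13 Å too short. The forecast of 1.80 Å for Mn7-H7 in the transition structure proved 0.10 Å too long. The angle Mn7-H7-C2 is 146° at the saddle. And what of O5 and H3? O5···H3 is 1.71 Å at the saddle point, and at the transition state N3-H3 reads 1.04 Å. O5-C2 is 1.26 Å in the transition state. I check the pincer too. Mn7-N3 stands at 2.13 Å in the transition structure. At the transition state Mn7-P1 reads 2.24 Å, and at the transition state Mn7-P6 measures 2.23 Å.

What do I find after the step? The step ends at an ion pair, in which O5 is held by H3 on N3. At the end H7 still bridges to Mn7, though the drawing shows no bond. Bond lengths at the start and the end are left out, as too few were checked.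

I turn to the energies. OrbMol v2 aims to copy ωB97M-V/def2-TZVPD, and a small network taught at this level on like steps corrected its electronic energies. Electronic energies include no zero-point energy, while a hydrogen moves in this step. The measure is gas-phase electronic energy, from the starting form. I read off a 7.1 kcal/mol barrier. Just one starting conformer and arrangement of the partners was followed. The guess for the barrier, 18.0 kcal/mol, proved 10.9 kcal/mol too high. The second minimum sits 4.4 kcal/mol above the first. On end minus start the forecaster said 10.0 kcal/mol, which is 5.6 kcal/mol too high. The step also carries a return barrier of 2.7 kcal/mol. One barrier of the step, forward or back, is near the method's error.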